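Start with what sits at the reacting atoms in `COC(=O)[c:3]1c(=O)o[cH:8][cH:5][cH:6]1.c1coc([CH:9]=[CH2:1])n1>>COC(=O)[C@:3]12C(=O)O[C@H:8]([CH:5]=[CH:6]1)[CH2:1][C@@H:9]2c1ncco1`. As drawn, from left to right, this step is a Diels-Alder reaction of a 2-pyrone with an alkene.

In the pyrone, C3 carries the methyl ester group and is bonded to the lactone carbonyl carbon, with C6 as its ring neighbour on the other side. C8 carries one hydrogen and is bonded to the ring oxygen. C5 and C6 carry one hydrogen each, and the diene runs C3, C6, C5, C8, with substituted C3 at one end and oxygen-bearing C8 at the other. The alkene partner is a vinyl group on an oxazole: C9 carries one hydrogen and the oxazole ring, attached through the ring carbon between nitrogen and oxygen, and C1 is the terminal methylene.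

Two bonds form, C3-C9 and C8-C1, so the ester-bearing end of the diene meets the oxazole-bearing end of the alkene. C3-C6 drops to a single bond, C5-C8 drops to a single bond, C9-C1 drops to a single bond, and C6-C5 rises to a double bond.

New in the product is a six-membered carbocycle, C3, C6, C5, C8, C1, C9, bridged across C3 and C8 by the lactone unit. C3 now has no hydrogen and four carbon or ring partners: ester carbon, lactone carbonyl carbon, C6 and C9. C8 bears hydrogen, the ring oxygen, C5 and C1.

Counted from the separated molecules: electronic energies, gas phase, geometries from B3LYP-D3(BJ)/def2-SVP throughout. This step's barrier reads 8.7 kcal/mol at B3LYP-D3(BJ)/def2-SVP and 13.8 kcal/mol at B3LYP-D3(BJ)/def2-TZVP, a move by +5.1 kcal/mol. The 180 steps of its class computed alike show +4.8 kcal/mol in the median for that change, eight of ten between +4.0 kcal/mol and +6.1 kcal/mol: this step lies inside that span. For a next step of this class computed alike, add the class's median to its barrier at B3LYP-D3(BJ)/def2-SVP and allow 1.3 kcal/mol either way for the barrier at B3LYP-D3(BJ)/def2-TZVP: of the steps counted, eight of ten or more bear that out. If nothing is added, this step's barrier at B3LYP-D3(BJ)/def2-SVP is 5.1 kcal/mol off the one at B3LYP-D3(BJ)/def2-TZVP; with the median added the sum reads 13.5 kcal/mol and misses by 0.3 kcal/mol: within the allowance. This step is itself among the 180 steps counted.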